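Question: in `N[CH2:5][C@H:4](N)[CH:2]=O>>N/[CH:5]=[CH:4]/N.O=[CH2:2]`, what does making C2-H5 and breaking C5-H5 and C4-C2 do to this chain of three carbons, and how high is the barrier of the step?

What changes in this step is this: a carbon-hydrogen bond forms, a carbon-carbon bond breaks, a carbon-hydrogen bond breaks and a carbon-carbon single bond becomes a double bond; the class of this step holds steps that start from one molecule, taken from two public data sets and computed anew, that share one pattern of such changes with it. For the class it counts which bonds change and which of them share an atom, nothing else in the molecule; no member has more than 10 non-hydrogen atoms.

The reactant is an aldehyde with an amino group on each of the other two chain carbons. C2 is the aldehyde carbon: it carries the doubly bonded oxygen and one hydrogen, and its single bond to the chain runs to C4. C4 is a stereocentre bearing an amino group and one hydrogen, and it links C2 to C5. C5 is the methylene end of the chain, with the second amino group and two hydrogens, one of them H5. In this step H5 is lost from C5 and becomes bound to C2, and the break of C4-C2 detaches C2 with its oxygen from the chain. At the saddle point H5, C5, C4 and C2 make up a ring of four atoms. New in the products is the double bond C4-C5, whose carbons now each bear one amino group and one hydrogen, with the two amino groups trans as drawn; C2, now holding the former H5 beside its own hydrogen, is the carbon of formaldehyde.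

In this class one molecule passes through the saddle point; level, geometries and harmonic frequencies: B3LYP-D3(BJ)/def2-SVP, gas phase; both barriers count from the minimum at the reactant end of the path. To the electronic barrier is added the change in zero-point energy, the energy that a molecule's vibrations keep even at absolute zero. For this step the calculation gives 55.2 kcal/mol in electronic energy and 52.2 kcal/mol with zero-point energy: its correction is -3.0 kcal/mol. 270 steps of the class are counted: their median correction is -3.7 kcal/mol, and four of five run from -5.7 kcal/mol to -2.9 kcal/mol; this step's correction lies inside that range. On a further step of the class take 3.7 kcal/mol off the electronic barrier and keep a margin of 2.0 kcal/mol: that held in at least four of five counted steps. Here: 51.5 kcal/mol with the median correction, 52.2 kcal/mol by the calculation: 0.7 kcal/mol apart, inside the margin.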